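`O=[N+]([O-])/[CH:9]=[CH:1]/[CH:7]=[CH2:5].CC(=O)OC[CH:8]=[O:2]`

Notes on the nitro case. The nitro group sits on C9, at one end of the four-carbon chain, and C5 at the other end is a methylene end. C8 in the partner is an aldehyde carbon with a double bond to O2, and it carries the acetoxymethyl group. Drawn out, the step is `O=[N+]([O-])/[CH:9]=[CH:1]/[CH:7]=[CH2:5].CC(=O)OC[CH:8]=[O:2]>>CC(=O)OC[C@H:8]1[C@@H:9]([N+](=O)[O-])[CH:1]=[CH:7][CH2:5][O:2]1`. The step drawn here, read from left to right, is a hetero-Diels-Alder reaction of a diene with a heterodienophile. C9-C8 forms and C5-O2 forms, so a six-membered ring closes with O2 in it. C1-C7 rises to a double bond. C9-C1, C7-C5 and C8-O2 each drop to a single bond.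

How high should the climb be? The forecaster reasoned that a carbonyl pi bond would be a poorer partner than an alkene. It thought the saddle point would carry partial charge separation that nothing around it could stabilize. The forecaster concluded that both points would push the barrier up. For the reaction energy, the forecaster reasoned that exchanging two pi bonds for two sigma bonds would release energy. It expected less release than in an all-carbon case because the carbonyl pi bond is strong.

Convention for what comes next: unless something else is named, an energy here is an electronic energy at ωB97M-V/def2-TZVP on geometries from B3LYP-D3(BJ)/def2-SVP in the gas phase and a barrier is counted from the separated molecules. The calculation gives a barrier of 20.6 kcal/mol at ωB97M-V/def2-TZVP//B3LYP-D3(BJ)/def2-SVP in the gas phase, in electronic energy, above the separated molecules. Turning to the height of the climb, the blind forecast of 25.0 kcal/mol for the barrier in electronic energy above the separated molecules at ωB97M-V/def2-TZVP//B3LYP-D3(BJ)/def2-SVP in the gas phase was 4.4 kcal/mol too high.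

The same saddle point can be quoted in other kinds of energy. Next along comes a barrier of 23.1 kcal/mol at ωB97M-V/def2-TZVP//B3LYP-D3(BJ)/def2-SVP in the gas phase, in electronic energy with zero-point energy, above the separated molecules. The enthalpy of activation is the heat content of the saddle point minus that of the separated molecules, with zero-point energy, thermal energy and the pressure-volume term all counted. Its value here is a barrier of 21.9 kcal/mol at ωB97M-V/def2-TZVP//B3LYP-D3(BJ)/def2-SVP in the gas phase, in enthalpy, above the separated molecules. Moving to free energy, the saddle point has a barrier of 37.7 kcal/mol at ωB97M-V/def2-TZVP//B3LYP-D3(BJ)/def2-SVP in the gas phase, in free energy (harmonic, 1 atm), above the separated molecules. The low-mode treatment brings a barrier of 38.0 kcal/mol at ωB97M-V/def2-TZVP//B3LYP-D3(BJ)/def2-SVP in the gas phase, in free energy (low modes after Grimme, 1 atm), above the separated molecules. Going to the other standard state gives a barrier of 35.8 kcal/mol at ωB97M-V/def2-TZVP//B3LYP-D3(BJ)/def2-SVP in the gas phase, in free energy (harmonic, 1 M), above the separated molecules and a barrier of 36.1 kcal/mol at ωB97M-V/def2-TZVP//B3LYP-D3(BJ)/def2-SVP in the gas phase, in free energy (low modes after Grimme, 1 M), above the separated molecules.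

Now the methods. Side by side, keeping the structures of the saddle point and of the minima on both sides as B3LYP-D3(BJ)/def2-SVP gave them, the barrier in electronic energy above the separated molecules in the gas phase is 13.5 kcal/mol at B3LYP-D3(BJ)/def2-SVP, 18.3 kcal/mol at M06-2X/6-311+G(d,p), 15.2 kcal/mol at M06-2X/6-31G(d), 22.9 kcal/mol at ωB97X-D/def2-TZVP and 20.6 kcal/mol at ωB97M-V/def2-TZVP. One by one, set against B3LYP-D3(BJ)/def2-SVP, M06-2X/6-31G(d)//B3LYP-D3(BJ)/def2-SVP raises the barrier, counted from the separated molecules, by 1.7 kcal/mol; both barriers are in electronic energy in the gas phase. Next, set against B3LYP-D3(BJ)/def2-SVP, M06-2X/6-311+G(d,p)//B3LYP-D3(BJ)/def2-SVP raises the barrier, counted from the separated molecules, by 4.8 kcal/mol; both barriers are in electronic energy in the gas phase. Last, set against B3LYP-D3(BJ)/def2-SVP, ωB97X-D/def2-TZVP//B3LYP-D3(BJ)/def2-SVP raises the barrier, counted from the separated molecules, by 9.4 kcal/mol; both barriers are in electronic energy in the gas phase.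

Where does the step lead? The path closes with a reaction energy of -22.2 kcal/mol at ωB97M-V/def2-TZVP//B3LYP-D3(BJ)/def2-SVP in the gas phase, in electronic energy, between the minima at the two ends of the path. The geometry's own method gives a reaction energy of -19.0 kcal/mol at B3LYP-D3(BJ)/def2-SVP in the gas phase, in electronic energy, between the minima at the two ends of the path. The two sides show a reaction energy of -26.5 kcal/mol at ωB97M-V/def2-TZVP//B3LYP-D3(BJ)/def2-SVP in the gas phase, in electronic energy, between the separate, relaxed molecules of the two sides. The blind forecast of -20.0 kcal/mol for the reaction energy in electronic energy between the separate, relaxed molecules of the two sides at ωB97M-V/def2-TZVP//B3LYP-D3(BJ)/def2-SVP in the gas phase was 6.5 kcal/mol too high.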